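`C[C:9](C)(O)[C:6](O)(O)[CH2:4][OH:5]`

A: C6 carries two hydroxyl groups, C4 is a methylene end holding the hydroxyl oxygen O5, and C9 bears two methyl groups and a hydroxyl group. The step as drawn is `C[C:9](C)(O)[C:6](O)(O)[CH2:4][OH:5]>>C[C:9](C)(O)[CH2:4][C:6](O)(O)[OH:5]`.

B: Which bonds does that drawing change?

A: C9-C4 forms and C6-O5 forms; C6-C9 breaks and C4-O5 breaks. At the transition state the reacting atoms make up a ring of four atoms.

B: And what would one expect from those structures alone?

A: The forecaster reasoned that the two hydroxyl groups on C6 would stabilize positive character there. It thought that the bare primary carbon C4 could stabilize nothing. The forecaster expected C4-O5 to stretch first and C9 to slide toward C4. C6-C9 should loosen behind that change. C6-O5 should form only afterwards. The path would then run in two stages through one transition state: bond breaking and migration of C9, then recapture of the hydroxyl.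

B: And the cost, and the place of the saddle point?

A: The forecaster judged that expelling a hydroxyl from a primary carbon with no outside help would set the price. The oxygen-stabilized cation at C6 should lower that price somewhat. The forecaster concluded that the transition state would be central.

B: Now the calculation. What are its terms?

A: The level is B3LYP-D3(BJ)/def2-SVP in the gas phase and the energies are given in electronic energy, unless something else is named; a barrier is counted from the minimum at the reactant end of the path. Bond orders are Wiberg bond orders in the IAO basis and charges are IAO charges.

B: Where do C6-C9 and C4-O5 stand on the climb?

A: 26% into the stretch of the path in which the bonds change, the electronic energy at B3LYP-D3(BJ)/def2-SVP in the gas phase stands at 55.7 kcal/mol above the minimum at the reactant end of the path; C9-C4 is 2.56 Å long (bond order 0.03), C6-O5 is 2.33 Å long (0.04), C6-C9 is 2.25 Å long (0.55), C4-O5 is 1.43 Å long (0.93).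

B: Where does the transition state lie?

A: The transition state lies at 53% of the stretch of the path in which the bonds change. Turning to C9-C4 and C4-O5 there, 53% into the stretch of the path in which the bonds change, the electronic energy at B3LYP-D3(BJ)/def2-SVP in the gas phase stands at 89.7 kcal/mol above the minimum at the reactant end of the path; C9-C4 is 2.20 Å long (bond order 0.35), C6-O5 is 2.19 Å long (0.17), C6-C9 is 2.47 Å long (0.13), C4-O5 is 1.86 Å long (0.44). At 53% of that stretch the path is not yet at its end: the energy there lies 105.0 kcal/mol above the minimum at the product end of the path. The calculation has a reaction energy in electronic energy between the minima at the two ends of the path at B3LYP-D3(BJ)/def2-SVP in the gas phase that comes to -15.3 kcal/mol.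

B: How high is the climb itself?

A: On the optimised geometries, the climb comes out as a barrier of 97.6 kcal/mol in electronic energy above the minimum at the reactant end of the path at ωB97M-V/def2-TZVP//B3LYP-D3(BJ)/def2-SVP in the gas phase. Right beside it stands a barrier of 89.7 kcal/mol in electronic energy above the minimum at the reactant end of the path at B3LYP-D3(BJ)/def2-SVP in the gas phase. The blind forecast of 48.0 kcal/mol for the barrier in electronic energy above the minimum at the reactant end of the path at B3LYP-D3(BJ)/def2-SVP in the gas phase was 41.7 kcal/mol too low.

B: Do the bonds change together or one after the other?

A: Along the path C6-C9 changes before C9-C4, and along the path C6-C9 changes before C6-O5. Along the path C4-O5 changes before C6-O5. As for the timing of C4-O5 and C6-C9, the blind forecast that C4-O5 would change before C6-C9 along the path has the numbers leaning against it: they put C6-C9 ahead, though not by enough on every measure for a firm call. The forecast that the path would run in two stages does not hold: the path has a single stage.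

B: And the position of the saddle point?

A: The blind forecast that the transition state would be central holds: the four forming and breaking bonds have made 49% of their change in bond order at the transition state, on average: by that measure (under 40% early, over 60% late) it is central; where it lies on the way, in per cent of the stretch, is another measure.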